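`COC(=O)C[C@:3]12O[C@H:9]([CH:7]=[CH:1]1)[C:8](C(F)(F)F)=[C:6]2C(F)(F)F>>COC(=O)C[c:3]1o[cH:9][cH:7][cH:1]1.FC(F)(F)[C:8]#[C:6]C(F)(F)F`

`FC(F)(F)[C:8]1=[C:6](C(F)(F)F)[C@@:3]2(c3ccoc3)O[C@@H:9]1[CH:7]=[CH:1]2>>FC(F)(F)[C:8]#[C:6]C(F)(F)F.c1cc(-[c:3]2o[cH:9][cH:7][cH:1]2)co1`

One class holds both reactions shown: taken from left to right as drawn, either one is a retro-Diels-Alder loss of an alkyne from a 7-oxanorbornadiene to a furan.

One group separates the two drawings, the one on C3: the (methoxycarbonyl)methyl member carries a methylene that links C3 to a methyl ester, and the 3-furyl member carries a 3-furyl ring. On the left of each reaction stands one bicyclic molecule, with an oxygen bridging C3 and C9, a double bond between C1 and C7, a double bond between C8 and C6, and a trifluoromethyl group on each of C6 and C8. On the right stand two molecules: a furan, whose five-membered ring runs through the oxygen, C3, C1, C7 and C9, and an alkyne made of C8 and C6 with their two trifluoromethyl groups. For both reactions alike, C3-C6 and C9-C8 break, and no new bond joins atoms that were apart on the left. Among the bonds that remain, C3-C1 rises to a double bond, C7-C9 rises to a double bond, C1-C7 drops to a single bond, and C8-C6, double on the left, is triple on the right. The changed group sits directly on C3, an atom whose bonds change. On the left C3 is a bridgehead, bonded to the group, the bridging oxygen, C1 and C6. On the right the group stands on the same C3, now a furan ring carbon next to the ring oxygen, and it leaves with the furan. In the (methoxycarbonyl)methyl member the atom bonded to C3 is the methylene carbon, and in the 3-furyl member it is a ring carbon of the 3-furyl ring.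

Only the medium changes; the reaction energies stay electronic and at B3LYP-D3(BJ)/def2-SVP; for both members the reaction energy is taken between the separate, relaxed molecules of the two sides, right-hand side less left-hand side; lower means more negative or less positive, and a lower member is named only where the two differ by more than 1.0 kcal/mol; the same structures, those optimised in the gas phase, are used in both media. In the gas phase the (methoxycarbonyl)methyl member shows a reaction energy of 25.8 kcal/mol, the 3-furyl member one of 20.2 kcal/mol; the difference comes to 5.6 kcal/mol, and the lower value belongs to the 3-furyl member. For the reaction energy in a conductor-like polarizable continuum model of toluene the calculation returns 26.3 kcal/mol for the (methoxycarbonyl)methyl member and 20.5 kcal/mol for the 3-furyl member; the two differ by 5.8 kcal/mol, with the 3-furyl member the lower. The 3-furyl member's reaction energy less the (methoxycarbonyl)methyl member's equals the energy of an exchange on paper, in which the 3-furyl member's reaction runs forwards and the (methoxycarbonyl)methyl member's backwards. The shifts from the gas phase to the conductor-like model of toluene are +0.5 kcal/mol (the (methoxycarbonyl)methyl member) and +0.3 kcal/mol (the 3-furyl member); that takes the difference from -5.6 kcal/mol to -5.8 kcal/mol: a change of 0.2 kcal/mol. For this class the count runs over 202 pairs, which draw on 157 reactions: the median shift of a reaction energy is 0.6 kcal/mol in size, the median change of a difference 0.2 kcal/mol; eight in ten differences change by 0.4 kcal/mol or less; of 108 pairs with a lower member in the gas phase, that member is still the lower in the conductor-like model of toluene in 101, the other one in none, and the call is too close in 7; that count includes this pair. If a further pair from the class is to be judged, take the difference in the conductor-like model of toluene to be its value in the gas phase: within 0.4 kcal/mol of that value eight times out of ten; in 101 of the 108 ranked pairs the lower member stays the same; for a single reaction energy the median shift is 0.6 kcal/mol, two times the difference's 0.2 kcal/mol or more; the accuracy of the continuum model is not what these counts test. The rule, applied to this pair, misses by 0.2 kcal/mol, within the 0.4 kcal/mol allowed; the ranking is the same both times: the 3-furyl member lies lower in the gas phase and in the conductor-like model of toluene.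

How often such an estimate holds was counted on some computed cases of the class; for further cases it may hold less often.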